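`CC(=O)[CH:5]=[N+:7]=[N-:8].FC(F)(F)[C:6]#[N:4]`

The ring of atoms in which the bonds change has five members at the saddle point, C5, N7, N8, N4 and C6, in the reaction `CC(=O)[CH:5]=[N+:7]=[N-:8].FC(F)(F)[C:6]#[N:4]>>CC(=O)[C@H:5]1[N:7]=[N:8][N:4]=[C:6]1C(F)(F)F`. As drawn, from left to right, this step is a 1,3-dipolar cycloaddition of a diazo compound to a nitrile. The diazo compound supplies a chain of three atoms: C5, N7 and N8. C5 carries one hydrogen and an acetyl group, whose carbonyl carbon is bonded directly to C5. N7 is the middle atom of the chain and bears a formal positive charge. N8 is the terminal atom and bears a formal negative charge. As drawn, C5-N7 and N7-N8 are both double bonds. The nitrile supplies two atoms, C6 and N4, joined by a triple bond. C6 carries a trifluoromethyl group, and N4 is terminal and carries no substituent. Neither of these two atoms bears a formal charge. Two bonds form, and each joins one molecule to the other. C5-C6 links the substituted carbon of the diazo compound to the carbon of the nitrile. N8-N4 links the terminal nitrogen of the diazo compound to the nitrogen of the nitrile. C5-N7 drops to a single bond. C6-N4 drops to a double bond. N7-N8 is drawn as a double bond on both sides of the arrow. No bond breaks as drawn, and every atom of both molecules stays in the product. The product holds a new ring of five atoms, two carbons and three nitrogens, and has no formal charge; C5, now a stereocentre, bears the hydrogen and the acetyl group, and C6 bears the trifluoromethyl group. Both barriers count from the separated molecules, at B3LYP-D3(BJ)/def2-SVP, with geometries and harmonic frequencies of that level, as ideal gases at 298.15 K and 1 atm each; in this class two molecules meet at the saddle point. Added here are the changes in zero-point energy and thermal enthalpy and the entropy term, which is minus the temperature times the change in entropy. The barrier goes from 13.6 kcal/mol in electronic energy to 26.6 kcal/mol in free energy: by +13.0 kcal/mol. By itself the entropy term is +12.5 kcal/mol: two molecules that moved freely are one unit at the saddle point, and that motion is now vibration. 47 reactions of the class are counted: their median correction is +13.9 kcal/mol, and four of five run from +12.7 kcal/mol to +14.6 kcal/mol; here it lies inside that range. A margin of 1.2 kcal/mol around the electronic barrier plus 13.9 kcal/mol took in at least four in five of these reactions: keep it for a further reaction. Here: 13.6 kcal/mol plus 13.9 kcal/mol makes 27.5 kcal/mol, against 26.6 kcal/mol computed: 0.9 kcal/mol apart, inside the margin.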